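In `C[c:8]1[n:11][n:3][cH:1][n:9][n:2]1` the ring carbon C8 bears a methyl group and the ring carbon C1 bears a hydrogen. In `[CH:4]#[C:5]C(=O)N(C)C` the alkyne carbon C5 bears the dimethylamide group and the alkyne carbon C4 bears a hydrogen. The ring of `C[c:8]1[n:11][n:3][cH:1][n:9][n:2]1` has six atoms. C8 stands between N2 and N11, and C1 stands between N3 and N9. The step as drawn is `C[c:8]1[n:11][n:3][cH:1][n:9][n:2]1.CN(C)C(=O)[C:5]#[CH:4]>>CN(C)C(=O)[C:5]1=[CH:4][C@H:1]2[N:3]=[N:11][C@:8]1(C)[N:2]=[N:9]2`. As drawn, from left to right, this step is a Diels-Alder reaction of an azine with an alkyne. Two bonds form, C8-C5 and C1-C4. C5-C4 is drawn triple on the left and double on the right. N2-N9 rises to a double bond, and N11-N3 rises to a double bond.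

From the structures the forecaster expected the amide carbonyl on C5 to polarize the triple bond and, mistakenly, to leave C4 as the better nucleophilic end; that carbonyl in fact makes C4 the electrophilic end. C1 should be the more electrophilic ring carbon, and on that mistaken view of C4 the electronic match between C8 and C5 should be weaker. The forecaster concluded that C1-C4 would form ahead of C8-C5. It expected one concerted step with a single transition state and no intermediate. The forecaster judged an alkyne to be a poor dienophile geometrically. It reasoned that the amide would partly offset the electronic match and that the methyl group would slightly raise the acceptor level. These factors were expected to set the height of the barrier. Two new sigma bonds should make the step strongly exothermic, so the transition state should be early, with both forming bonds still long.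

For what follows, unless something else is named, an energy here is an electronic energy at B3LYP-D3(BJ)/def2-SVP in the gas phase and a barrier is counted from the complex of the two partners. Bond orders are Wiberg bond orders in the IAO basis. The bonds to watch in the calculation are C8-C5 and C1-C4: at 1% of the stretch of the path in which the bonds change, the electronic energy at B3LYP-D3(BJ)/def2-SVP in the gas phase is 11.8 kcal/mol above the complex of the two partners, with C8-C5 at 2.71 Å (bond order 0.05), C1-C4 at 2.54 Å (0.06).

Where does the transition state lie? The transition state lies at 40% of the stretch of the path in which the bonds change. The climb to it comes out as a 23.5 kcal/mol barrier at ωB97M-V/def2-TZVP//B3LYP-D3(BJ)/def2-SVP in the gas phase, in electronic energy, above the complex of the two partners, beside a 22.0 kcal/mol barrier at B3LYP-D3(BJ)/def2-SVP in the gas phase, in electronic energy, above the complex of the two partners. The blind forecast of 20.0 kcal/mol for the barrier in electronic energy above the complex of the two partners at B3LYP-D3(BJ)/def2-SVP in the gas phase was 2.0 kcal/mol too low, which counts as a hit. For the character of this saddle point, the blind forecast that the transition state would be early holds: at the transition state the two forming bonds stand, on average, at 31% of their change in bond order; under 40% counts as early and over 60% as late, so it is early; the per cent of the stretch measures something else, the place on the way.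

In how many stages does the path run? The blind forecast that the path would run in one stage holds: the path runs in one stage.

Do the two forming bonds change together or one after the other? C8-C5 is half changed at 60% of the stretch of the path in which the bonds change; C1-C4 is half changed at 49% of that stretch. On the sequence of the two, the blind forecast that C1-C4 would change before C8-C5 along the path has the numbers leaning its way: they put C1-C4 ahead, though not by enough on every measure for a firm call.

Looking again at C8-C5 and C1-C4, at 97% of the stretch of the path in which the bonds change, the electronic energy at B3LYP-D3(BJ)/def2-SVP in the gas phase is 22.2 kcal/mol below the complex of the two partners, with C8-C5 at 1.63 Å (bond order 0.92), C1-C4 at 1.53 Å (0.99). From the point at 97% of that stretch the energy has 7.5 kcal/mol yet to fall to the minimum at the product end of the path. The step has a -29.7 kcal/mol reaction energy at B3LYP-D3(BJ)/def2-SVP in the gas phase, in electronic energy, between the minima at the two ends of the path.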